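Let us put the two molecules on the board. In `CO[CH:2]=[C:1]=O` a methoxy group sits directly on C2, and C2 is double-bonded to C1, which also bears an oxygen. In `C=[C:7]=[O:8]` C7 carries a methylene end and a double bond to O8. C2-C7 forms, C1-O8 forms, and C2-C1 and C7-O8 each drop to a single bond. The product is drawn with a four-membered ring holding one oxygen, and with an exocyclic methylene end. As drawn, from left to right, this step is a [2+2] cycloaddition of two ketenes to a 4-alkylidene beta-lactone (the diketene type).

One would expect C2 to act as the nucleophilic end and attack C7, with O8 closing onto C1. The forecaster reasoned, mistakenly, that the methoxy group on C2 would raise the electron density there; that group pushes pi density toward C1, and C2 is nucleophilic through the ketene's own polarity. On the forecaster's premise, the donor effect should make the barrier lower than between two parent ketenes. The forecaster judged that the four-membered ring would work against the reaction. It expected the step to run downhill all the same, with two pi bonds traded for two sigma bonds, a lactone carbonyl and an enol ester.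

Let us agree on the yardstick: the level is ωB97M-V/def2-TZVP//B3LYP-D3(BJ)/def2-SVP in the gas phase and the energies are given in electronic energy, unless something else is named; a barrier is counted from the separated molecules. The climb to the saddle point comes out as a barrier in electronic energy above the separated molecules at ωB97M-V/def2-TZVP//B3LYP-D3(BJ)/def2-SVP in the gas phase that comes to 15.9 kcal/mol. The blind forecast of 24.0 kcal/mol for the barrier in electronic energy above the separated molecules at ωB97M-V/def2-TZVP//B3LYP-D3(BJ)/def2-SVP in the gas phase lies 8.1 kcal/mol over the calculated value. The step as a whole carries a -36.0 kcal/mol reaction energy in electronic energy between the separate, relaxed molecules of the two sides at ωB97M-V/def2-TZVP//B3LYP-D3(BJ)/def2-SVP in the gas phase. For the balance between the two sides, the blind forecast of -27.0 kcal/mol for the reaction energy in electronic energy between the separate, relaxed molecules of the two sides at ωB97M-V/def2-TZVP//B3LYP-D3(BJ)/def2-SVP in the gas phase lies 9.0 kcal/mol over the calculated value.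

Now we go through the kinds of energy for the same saddle point. Our opening correction takes us to a barrier in electronic energy with zero-point energy above the separated molecules at ωB97M-V/def2-TZVP//B3LYP-D3(BJ)/def2-SVP in the gas phase that comes to 17.8 kcal/mol. Next on the board goes a barrier in enthalpy above the separated molecules at ωB97M-V/def2-TZVP//B3LYP-D3(BJ)/def2-SVP in the gas phase that comes to 16.9 kcal/mol. The free energy of activation is the difference in Gibbs free energy between the saddle point and the reactants in their standard state, the quantity that enters the rate constant of transition state theory. Here the calculation has a barrier in free energy (harmonic, 1 atm) above the separated molecules at ωB97M-V/def2-TZVP//B3LYP-D3(BJ)/def2-SVP in the gas phase that comes to 29.3 kcal/mol. Two conventions remain to settle, the handling of the low modes and the standard state. For the low modes we write a barrier in free energy (low modes after Grimme, 1 atm) above the separated molecules at ωB97M-V/def2-TZVP//B3LYP-D3(BJ)/def2-SVP in the gas phase that comes to 29.4 kcal/mol. For the standard state we write a barrier in free energy (harmonic, 1 M) above the separated molecules at ωB97M-V/def2-TZVP//B3LYP-D3(BJ)/def2-SVP in the gas phase that comes to 27.4 kcal/mol. With both conventions changed we have a barrier in free energy (low modes after Grimme, 1 M) above the separated molecules at ωB97M-V/def2-TZVP//B3LYP-D3(BJ)/def2-SVP in the gas phase that comes to 27.5 kcal/mol.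

What about the zero of the count? There is a second starting point to put on the board. From there we have a barrier in electronic energy above the complex of the two partners at ωB97M-V/def2-TZVP//B3LYP-D3(BJ)/def2-SVP in the gas phase that comes to 18.1 kcal/mol. The free-energy counterpart on the board is a barrier in free energy (harmonic, 1 M) above the complex of the two partners at ωB97M-V/def2-TZVP//B3LYP-D3(BJ)/def2-SVP in the gas phase that comes to 21.9 kcal/mol. Counted from the complex of the two partners the barrier in electronic energy at B3LYP-D3(BJ)/def2-SVP in the gas phase is 4.3 kcal/mol higher than counted from the separated molecules. Keep basis-set superposition in mind: with a double-zeta basis, partners that sit close use each other's basis functions, so the complex and the saddle point both come out a few kcal/mol too low relative to the separated molecules.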